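I start with the drawing of `O=[C:2]1[CH2:3][C@H:7](c2ccc(C(F)(F)F)cc2)[O:4]1`. It is a four-membered ring: the carbonyl carbon C2, the methylene C3, the stereocentre C7 and the ring oxygen O4. C2 carries an oxygen outside the ring. C7 carries one hydrogen and an aryl ring, and that aryl ring has a trifluoromethyl group in the para position. C3 has only its two hydrogens.

The products are `O=[C:2]=[O:4]` and `[CH2:3]=[CH:7]c1ccc(C(F)(F)F)cc1`. I go through the bonds. C3-C2 breaks. C7-O4 breaks. C3-C7 rises to a double bond, the vinyl group of the styrene. O4-C2 rises to a double bond, and C2 leaves with both oxygens.

What would someone say who saw only these drawings? The forecaster reasoned that the two breaking bonds are unlike each other. Stretching the carbon-oxygen bond should put positive charge on C7, and the forecaster thought that the aryl ring could spread that charge. The carboxylate-like part was expected to take the negative charge. To the forecaster, C3 had nothing that could steady a charge. It therefore expected C7-O4 to go before C3-C2. The forecaster pictured both events meeting in a single transition state, and it expected no intermediate. The trifluoromethyl group was expected to weaken the help from the aryl ring somewhat, and the forecaster thought that this would raise the barrier a little. The forecaster argued that two sigma bonds break with only partial payback from the new pi bonds, so the climb should be costly. It guessed a transition state roughly midway along the path.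

Now I walk the path. I need conventions before any number: the level is B3LYP-D3(BJ)/def2-SVP in the gas phase and the energies are given in electronic energy, unless something else is named; a barrier is counted from the minimum at the reactant end of the path. Also, bond orders are Wiberg bond orders in the IAO basis and charges are IAO charges.

I look at the ring near the reactant end, and at its two breaking bonds. In the calculation, at 2% of the stretch of the path in which the bonds change the electronic energy at B3LYP-D3(BJ)/def2-SVP in the gas phase is 7.5 kcal/mol above the minimum at the reactant end of the path, with C3-C2 at 1.52 Å (bond order 0.94), C7-O4 at 1.63 Å (0.81).

Where is the top? The transition state lies at 57% of the stretch of the path in which the bonds change. There I check the two bonds against each other: C7-O4 is further along than C3-C2 at the transition state. The summit of this path is a 33.7 kcal/mol barrier in electronic energy above the minimum at the reactant end of the path at B3LYP-D3(BJ)/def2-SVP in the gas phase. On the same geometries, a second level yields a 40.7 kcal/mol barrier in electronic energy above the minimum at the reactant end of the path at ωB97M-V/def2-TZVP//B3LYP-D3(BJ)/def2-SVP in the gas phase.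

As to the height, the blind forecast of 36.0 kcal/mol for the barrier in electronic energy above the minimum at the reactant end of the path at B3LYP-D3(BJ)/def2-SVP in the gas phase came out 2.3 kcal/mol too high. The blind forecast that the transition state would be central holds: judged by how far the bond changes have come, the transition state is central.

Next I want each bond's own timing. For the carbon-oxygen bond, C7-O4 reaches half of its change at 40% of the stretch of the path in which the bonds change. For the carbon-carbon bond, C3-C2 reaches half of its change at 64% of that stretch. Concerning the sequence, the blind forecast that C7-O4 would change before C3-C2 along the path holds: along the path C3-C2 lags behind C7-O4.

How many stages does the path have? The forecast that the path would run in one stage holds: the path has a single stage.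

I finish at the product end, where I look at how far the two fragments stand apart. Computed there, at 99% of the stretch of the path in which the bonds change the electronic energy at B3LYP-D3(BJ)/def2-SVP in the gas phase is 5.2 kcal/mol above the minimum at the reactant end of the path, with C3-C2 at 2.25 Å (bond order 0.08), C7-O4 at 2.45 Å (0.01).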